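In `C[Si:5](C)(C)[N:2](CC#N)[CH:8]=[O:7]>>C[Si:5](C)(C)[O:7]/[CH:8]=[N:2]/CC#N` one bond has to be made, Si5-O7, and one has to be broken, Si5-N2. On the left, N2 holds the silicon, the cyanomethyl group and C8, and C8 is double-bonded to O7. On the right, O7 holds the silicon and C8 is double-bonded to N2. N2-C8 rises to a double bond, and C8-O7 drops to a single bond. As drawn, from left to right, this step is a 1,3-shift of a silyl group from nitrogen to oxygen.

Before I plan anything around this step, I want a few plain answers. How high is the climb? Which number do I quote, given that one saddle point can be quoted in several kinds of energy? From where do I count? And where does the step end up?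

Energies are given in electronic energy at ωB97M-V/def2-TZVP//B3LYP-D3(BJ)/def2-SVP in the gas phase, unless something else is named, and a barrier is counted from the reactant at its lowest located minimum. On that footing the step has a barrier of 20.3 kcal/mol in electronic energy above the reactant at its lowest located minimum at ωB97M-V/def2-TZVP//B3LYP-D3(BJ)/def2-SVP in the gas phase.

That is the bare electronic energy, and the corrections come one at a time. Zero-point energy is the energy of vibration that a molecule keeps even at absolute zero. With this term included, the step has a barrier of 19.7 kcal/mol in electronic energy with zero-point energy above the reactant at its lowest located minimum at ωB97M-V/def2-TZVP//B3LYP-D3(BJ)/def2-SVP in the gas phase. Going from electronic energy to electronic energy with zero-point energy at B3LYP-D3(BJ)/def2-SVP in the gas phase moves the barrier, counted from the reactant at its lowest located minimum, by 0.6 kcal/mol, which counts as about the same. Next comes enthalpy, where the step has a barrier of 19.4 kcal/mol in enthalpy above the reactant at its lowest located minimum at ωB97M-V/def2-TZVP//B3LYP-D3(BJ)/def2-SVP in the gas phase. Free energy is the one I reach for, and in the harmonic treatment the step shows a barrier of 19.7 kcal/mol in free energy (harmonic, 1 atm) above the reactant at its lowest located minimum at ωB97M-V/def2-TZVP//B3LYP-D3(BJ)/def2-SVP in the gas phase. Going from electronic energy to free energy (harmonic, 1 atm) at B3LYP-D3(BJ)/def2-SVP in the gas phase moves the barrier, counted from the reactant at its lowest located minimum, by 0.6 kcal/mol, which counts as about the same. Handling the low modes after Grimme brings a barrier of 19.9 kcal/mol in free energy (low modes after Grimme, 1 atm) above the reactant at its lowest located minimum at ωB97M-V/def2-TZVP//B3LYP-D3(BJ)/def2-SVP in the gas phase. The standard state is the final switch, and the harmonic treatment there shows a barrier of 19.7 kcal/mol in free energy (harmonic, 1 M) above the reactant at its lowest located minimum at ωB97M-V/def2-TZVP//B3LYP-D3(BJ)/def2-SVP in the gas phase. With the low modes handled after Grimme, that standard state brings a barrier of 19.9 kcal/mol in free energy (low modes after Grimme, 1 M) above the reactant at its lowest located minimum at ωB97M-V/def2-TZVP//B3LYP-D3(BJ)/def2-SVP in the gas phase.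

Now the starting point. This is one molecule going to one molecule, so there are no separated partners to count from. The count can also start at the end of the path itself, and there the step has a barrier of 20.3 kcal/mol in electronic energy above the minimum at the reactant end of the path at ωB97M-V/def2-TZVP//B3LYP-D3(BJ)/def2-SVP in the gas phase.

That leaves where the step leads. The path has a 4.1 kcal/mol reaction energy in electronic energy between the minima at the two ends of the path at B3LYP-D3(BJ)/def2-SVP in the gas phase. It ends with a 1.0 kcal/mol reaction energy in electronic energy between the minima at the two ends of the path at ωB97M-V/def2-TZVP//B3LYP-D3(BJ)/def2-SVP in the gas phase.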